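`COC[C@@H:8](C)[CH2:4][O:1][CH:9]=[O:6]>>COC[C:8](C)=[CH2:4].[O:1]=[CH:9][OH:6]`

`CCO[C@H:8](C)[CH2:4][O:1][CH:9]=[O:6]>>CCO[C:8](C)=[CH2:4].[O:1]=[CH:9][OH:6]`

Read from left to right, both reactions drawn here are of one class: each is an ester pyrolysis (syn elimination of an acid from a carboxylic or carbonic ester).

The single change between the two structures is the group on C8: the methoxymethyl member carries a methoxymethyl group there, with a methylene between C8 and the ether oxygen, and the ethoxy member carries an ethoxy group, with its oxygen bonded straight to C8. Each starting molecule is a formate ester. C4 is a methylene bonded to the ester oxygen O1, and C8, next to it, holds a methyl group, the changed group and the hydrogen H8. The changed group stands on an atom that gives up a bond. In both reactions the carbonyl oxygen O6 takes up H8: H8-O6 forms, and H8-C8 and C4-O1 break. C8-C4 rises to a double bond, O1-C9 rises to a double bond, and C9-O6 drops to a single bond. The products are formic acid and an alkene that keeps the methyl group and the changed group on C8.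

All barriers here are electronic energies in the gas phase; for either member a barrier is the height above the reactant at its lowest located minimum; which barrier is the lower is said only for gaps over 1.0 kcal/mol; the energies at both levels rest on the geometries optimised at B3LYP-D3(BJ)/def2-SVP.

At B3LYP-D3(BJ)/def2-SVP, the methoxymethyl member has a barrier of 50.4 kcal/mol and the ethoxy member one of 54.3 kcal/mol, a gap of 3.9 kcal/mol with the methoxymethyl member as the lower.

For the methoxymethyl member the barrier at ωB97M-V/def2-TZVP is 53.9 kcal/mol, for the ethoxy member it is 59.4 kcal/mol; the gap is 5.5 kcal/mol, and the lower barrier is the methoxymethyl member's.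

The change from B3LYP-D3(BJ)/def2-SVP to ωB97M-V/def2-TZVP moves the methoxymethyl member's barrier by +3.5 kcal/mol and the ethoxy member's by +5.1 kcal/mol; taken as the ethoxy member's barrier less the methoxymethyl member's, the gap is +3.9 kcal/mol at B3LYP-D3(BJ)/def2-SVP and +5.5 kcal/mol at ωB97M-V/def2-TZVP, a move of 1.6 kcal/mol.

Among 154 counted pairs that 164 reactions of the class form, the median size of a barrier's move is 4.7 kcal/mol, that of a gap's move 0.6 kcal/mol; 1.1 kcal/mol or less is the move of eight gaps in ten; among the 102 pairs with a called gap at B3LYP-D3(BJ)/def2-SVP the order is the same at ωB97M-V/def2-TZVP for 92, the other way round for none and too close to call for 10; this pair is among those counted.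

If a further pair of this class is in question, the gap at B3LYP-D3(BJ)/def2-SVP carries over to ωB97M-V/def2-TZVP as it is, within 1.1 kcal/mol in eight cases of ten; the barriers themselves move at least twice as far: 4.7 kcal/mol in the median against 0.6 kcal/mol; these numbers are on the change of level alone, not on how true either level is.

With 1.6 kcal/mol, the move of this pair's gap lies beyond the allowance of 1.1 kcal/mol; the methoxymethyl member has the lower barrier at B3LYP-D3(BJ)/def2-SVP and at ωB97M-V/def2-TZVP alike: the order holds.

How often such an estimate holds was counted on some computed cases of the class; for further cases it may hold less often.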